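Question: for the addition of `C#CCl` to `CC(C)(C)OC(=O)C=[N+]=[N-]`, describe the step from its structures and state how high the barrier is at each of the levels applied to it.

Answer. In `CC(C)(C)OC(=O)[CH:3]=[N+:9]=[N-:4]` the carbon C3 carries a hydrogen and the tert-butyl ester group, and it is joined to N9, which bears the formal positive charge. N9 is joined to the terminal N4, which bears the formal negative charge. In `Cl[C:2]#[CH:6]` the carbon C2 carries the chlorine and C6 carries a hydrogen. The whole change reads `CC(C)(C)OC(=O)[CH:3]=[N+:9]=[N-:4].Cl[C:2]#[CH:6]>>CC(C)(C)OC(=O)[C@H:3]1[N:9]=[N:4][CH:6]=[C:2]1Cl`. Two bonds form: C3-C2 is a new bond between the ester-bearing carbon and the chlorine-bearing carbon, and N4-C6 is a new bond between the terminal nitrogen and the hydrogen-bearing carbon. In the drawn structures C3-N9 drops to a single bond, and the triple bond of the alkyne becomes a double bond. The product `CC(C)(C)OC(=O)[C@H]1N=NC=C1Cl` is a ring of five members with the chlorine next to the ester-bearing carbon. At the saddle point the reacting atoms form a ring of five atoms, with the ester carbonyl group s-trans to the reacting C3-N9 double bond.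

How high does this saddle point lie, and what energy does ring closure set free? One convention comes before any value: what follows is electronic energy at B3LYP-D3(BJ)/def2-SVP in the gas phase wherever nothing else is named, with each barrier counted from the separated molecules. For the geometry's own level the calculation gives a barrier of 15.2 kcal/mol in electronic energy above the separated molecules at B3LYP-D3(BJ)/def2-SVP in the gas phase. The product side is reached with a -50.8 kcal/mol reaction energy in electronic energy between the separate, relaxed molecules of the two sides at B3LYP-D3(BJ)/def2-SVP in the gas phase.

What do the other levels make of the same stationary points? Each is a single point on the optimised structures. Taking the two remaining levels with the same basis set, one finds a barrier of 14.8 kcal/mol in electronic energy above the separated molecules at PBE0-D3(BJ)/def2-SVP//B3LYP-D3(BJ)/def2-SVP in the gas phase; set against B3LYP-D3(BJ)/def2-SVP, PBE0-D3(BJ)/def2-SVP//B3LYP-D3(BJ)/def2-SVP moves the barrier, counted from the separated molecules, by 0.4 kcal/mol, which counts as about the same, both in electronic energy in the gas phase. Next in the list stands a barrier of 19.0 kcal/mol in electronic energy above the separated molecules at ωB97X-D/def2-SVP//B3LYP-D3(BJ)/def2-SVP in the gas phase; set against B3LYP-D3(BJ)/def2-SVP, ωB97X-D/def2-SVP//B3LYP-D3(BJ)/def2-SVP raises the barrier, counted from the separated molecules, by 3.9 kcal/mol, both in electronic energy in the gas phase. Two levels that share one functional come next, each with its own basis set. One of them yields a barrier of 18.6 kcal/mol in electronic energy above the separated molecules at M06-2X/6-311+G(d,p)//B3LYP-D3(BJ)/def2-SVP in the gas phase; set against B3LYP-D3(BJ)/def2-SVP, M06-2X/6-311+G(d,p)//B3LYP-D3(BJ)/def2-SVP raises the barrier, counted from the separated molecules, by 3.5 kcal/mol, both in electronic energy in the gas phase. Its reaction energy appears as a -50.9 kcal/mol reaction energy in electronic energy between the separate, relaxed molecules of the two sides at M06-2X/6-311+G(d,p)//B3LYP-D3(BJ)/def2-SVP in the gas phase. The other yields a barrier of 21.4 kcal/mol in electronic energy above the separated molecules at M06-2X/def2-TZVP//B3LYP-D3(BJ)/def2-SVP in the gas phase; set against B3LYP-D3(BJ)/def2-SVP, M06-2X/def2-TZVP//B3LYP-D3(BJ)/def2-SVP raises the barrier, counted from the separated molecules, by 6.3 kcal/mol, both in electronic energy in the gas phase.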